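We put the step on the board as drawn: `CC[C:6](/[CH:3]=[N:4]/c1cccnc1)=[N+:1]=[N-:7]>>CC[c:6]1[cH:3][n:4](-c2cccnc2)[n:7][n:1]1`. Let us walk along the chain. C6 carries an ethyl group and is bonded to the diazo unit, with N1 as the central nitrogen and N7 as the terminal one. Formally, N1 bears the positive charge and N7 the negative one. C6 is also bonded to C3, a carbon with one hydrogen on it. C3 is joined by a double bond to the imine nitrogen N4, and N4 carries a pyridine ring. On the right-hand side we see a five-membered ring with three nitrogens in a row, N1, N7 and N4. The ethyl group is still on C6 and the pyridine ring is still on N4.

The step drawn here, read from left to right, is a ring closure of an alpha-diazoimine to a 1,2,3-triazole.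

One bond forms as drawn, N4-N7, and that is the bond that closes the ring. The saddle point for this closure and the minima on both sides are optimised at B3LYP-D3(BJ)/def2-SVP. Every other level on our list is a single point on those structures. So we have three questions for the board. How high is the barrier at the level of the geometry? What does each of the other levels give on the same structures? And how many kilocalories lie between each of those barriers and the first one?

Before we write any energy, we settle the terms: the level is B3LYP-D3(BJ)/def2-SVP in the gas phase, the energies are given in electronic energy and a barrier is counted from the minimum at the reactant end of the path, unless something else is named.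

For the closure of N4-N7, the calculation gives a 7.1 kcal/mol barrier at B3LYP-D3(BJ)/def2-SVP in the gas phase, in electronic energy, above the minimum at the reactant end of the path. The first entry beside it is an 8.4 kcal/mol barrier at B3LYP-D3(BJ)/def2-TZVP//B3LYP-D3(BJ)/def2-SVP in the gas phase, in electronic energy, above the minimum at the reactant end of the path. Then we write down a 10.0 kcal/mol barrier at M06-2X/6-31G(d)//B3LYP-D3(BJ)/def2-SVP in the gas phase, in electronic energy, above the minimum at the reactant end of the path. The third entry is a 9.2 kcal/mol barrier at ωB97M-V/def2-TZVP//B3LYP-D3(BJ)/def2-SVP in the gas phase, in electronic energy, above the minimum at the reactant end of the path. The list closes with a 9.4 kcal/mol barrier at ωB97X-D/6-311+G(d,p)//B3LYP-D3(BJ)/def2-SVP in the gas phase, in electronic energy, above the minimum at the reactant end of the path.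

Now the two ends of the path. What energy separates the open chain from the ring? We begin with a reaction energy of -19.6 kcal/mol at B3LYP-D3(BJ)/def2-SVP in the gas phase, in electronic energy, between the minima at the two ends of the path. Beside it we note a reaction energy of -17.1 kcal/mol at B3LYP-D3(BJ)/def2-TZVP//B3LYP-D3(BJ)/def2-SVP in the gas phase, in electronic energy, between the minima at the two ends of the path. The third line carries a reaction energy of -24.7 kcal/mol at M06-2X/6-31G(d)//B3LYP-D3(BJ)/def2-SVP in the gas phase, in electronic energy, between the minima at the two ends of the path. After that we have a reaction energy of -24.6 kcal/mol at ωB97M-V/def2-TZVP//B3LYP-D3(BJ)/def2-SVP in the gas phase, in electronic energy, between the minima at the two ends of the path. The last line holds a reaction energy of -23.2 kcal/mol at ωB97X-D/6-311+G(d,p)//B3LYP-D3(BJ)/def2-SVP in the gas phase, in electronic energy, between the minima at the two ends of the path.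

That leaves our third question, and we return to the barriers, taking the levels in the same order. For the first entry, with B3LYP-D3(BJ)/def2-SVP as the reference, B3LYP-D3(BJ)/def2-TZVP//B3LYP-D3(BJ)/def2-SVP gives a barrier, counted from the minimum at the reactant end of the path, that is 1.3 kcal/mol higher, in electronic energy in the gas phase. For the second entry, with B3LYP-D3(BJ)/def2-SVP as the reference, M06-2X/6-31G(d)//B3LYP-D3(BJ)/def2-SVP gives a barrier, counted from the minimum at the reactant end of the path, that is 2.9 kcal/mol higher, in electronic energy in the gas phase. On the third, with B3LYP-D3(BJ)/def2-SVP as the reference, ωB97M-V/def2-TZVP//B3LYP-D3(BJ)/def2-SVP gives a barrier, counted from the minimum at the reactant end of the path, that is 2.1 kcal/mol higher, in electronic energy in the gas phase. And for the last entry on the board, with B3LYP-D3(BJ)/def2-SVP as the reference, ωB97X-D/6-311+G(d,p)//B3LYP-D3(BJ)/def2-SVP gives a barrier, counted from the minimum at the reactant end of the path, that is 2.3 kcal/mol higher, in electronic energy in the gas phase.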